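`C[Si](C)(C)[N:7]=[N+:3]=[N-:4].C/[CH:5]=[CH:9]/C=O>>C[Si](C)(C)[N:7]1[N:3]=[N:4][C@H:9](C=O)[C@H:5]1C`

`C[N:7]=[N+:3]=[N-:4].C/[CH:5]=[CH:9]/C=O>>C[N:7]1[N:3]=[N:4][C@H:9](C=O)[C@H:5]1C`

Each of the two reactions drawn here, read from left to right, is a 1,3-dipolar cycloaddition of an azide to an alkene.

The single change: N7 bears a trimethylsilyl group in the trimethylsilyl member and a methyl group in the methyl member. Each member starts from an azide, a chain of three nitrogens: N7 carries the group, N3 in the middle has the formal plus charge, and N4 at the far end has the formal minus charge. The partner is one and the same molecule in both members, an unsaturated aldehyde drawn trans about its C5-C9 double bond, with a methyl group on C5 and the aldehyde group on C9. Two bonds form in each reaction: N7-C5 and N4-C9. No bond breaks as drawn. C5-C9 drops to a single bond, N7-N3 drops to a single bond, and N3-N4 is drawn double on both sides. The changed group stands directly on a reacting atom: N7 gains a bond to C5. Each product is a triazoline, a ring of five atoms running N7, N3, N4, C9, C5, with the aldehyde group on C9 and the methyl group on C5, and with both of these carbons drawn as stereocentres.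

All barriers here are electronic energies from one level, B3LYP-D3(BJ)/def2-SVP; a gap is called only where it is larger than 1.0 kcal/mol; no structure is optimised anew in the solvent model: the geometries are the gas-phase ones; the two barriers have one kind of zero: the separated molecules.

In the gas phase one finds a barrier of 12.7 kcal/mol for the trimethylsilyl member and of 10.7 kcal/mol for the methyl member, a gap of 2.0 kcal/mol with the methyl member as the lower.

For the trimethylsilyl member the barrier in a conductor-like polarizable continuum model of toluene is 14.1 kcal/mol, for the methyl member it is 11.7 kcal/mol; the methyl member's is the lower by 2.4 kcal/mol.

The trimethylsilyl member's barrier moves by +1.4 kcal/mol from the gas phase to the conductor-like model of toluene, the methyl member's by +1.0 kcal/mol; with its sign, as the methyl member's barrier less the trimethylsilyl member's, the gap reads -2.0 kcal/mol and then -2.4 kcal/mol: a move of 0.4 kcal/mol.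

Among 490 counted pairs that 505 reactions of the class form, a single barrier moves by a median of 0.8 kcal/mol, the gap of a pair by a median of 0.3 kcal/mol, signs left aside; eight of ten gaps keep within 0.6 kcal/mol; the order that is called in the gas phase, in 278 pairs, stands in the conductor-like model of toluene in 253, is turned round in none and is too close to call in 25; the count holds this pair too.

If a further pair of this class is in question, the gap in the gas phase stands for the gap in the conductor-like model of toluene, give or take 0.6 kcal/mol in eight cases of ten; a single barrier is another matter: its median move, 0.8 kcal/mol, is at least twice the gap's, 0.3 kcal/mol; what is counted is how the change of medium carries through a pair, not the error of the continuum model.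

For this pair the gap's move is 0.4 kcal/mol: within the 0.6 kcal/mol of eight in ten; and the order stands: the lower barrier is the methyl member's in the gas phase and in the conductor-like model of toluene.

How often such an estimate holds was counted on some computed cases of the class; for further cases it may hold less often.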